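`CC(=O)O/[CH:6]=[CH:9]/[CH:4]=[CH2:5].C[C:8](c1ccco1)=[S:1]`

Notes to self, thioketone pair. Both reactions use the same diene, `CC(=O)O/[CH:6]=[CH:9]/[CH:4]=[CH2:5]`, with its acetoxy group on C6. In both it meets a thioketone with a methyl group on C8 and S1 double-bonded to C8. The step as drawn for the 2-furyl member: `CC(=O)O/[CH:6]=[CH:9]/[CH:4]=[CH2:5].C[C:8](c1ccco1)=[S:1]>>CC(=O)O[C@@H:6]1[CH:9]=[CH:4][CH2:5][S:1][C@@:8]1(C)c1ccco1`. Two bonds form, C6-C8 and C5-S1, closing a six-membered ring that holds S1. C9-C4 rises to a double bond, and C6-C9, C4-C5 and C8-S1 each drop to a single bond.

One thing differs: the group on C8. In one member it is 2-furyl, in the other phenyl, as in `C[C:8](=[S:1])c1ccccc1`. That group sits directly on C8, an atom that gains a bond. Open questions: what does the swap do to the barrier, and which of the two new bonds responds to it?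

For the energies, here the level is ωB97M-V/def2-TZVP//B3LYP-D3(BJ)/def2-SVP in the gas phase, energies are told in electronic energy and a barrier is measured from the separated molecules, save where something else is named. In the calculation, going from the 2-furyl member to the phenyl member lowers the barrier in electronic energy above the separated molecules at ωB97M-V/def2-TZVP//B3LYP-D3(BJ)/def2-SVP in the gas phase by 1.6 kcal/mol, from 11.5 kcal/mol to 9.9 kcal/mol. A second pair of barriers to keep beside those: the barrier in electronic energy above the separated molecules at B3LYP-D3(BJ)/def2-SVP in the gas phase for the 2-furyl member, 4.0 kcal/mol, and that for the phenyl member, 3.2 kcal/mol, are about the same.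

Now the two transition states, bond by bond; charges are IAO charges and bond orders are Wiberg bond orders in the IAO basis, at B3LYP-D3(BJ)/def2-SVP. Start with C6-C8, the new bond at the carbon carrying the changed group, and take the diene's two end carbons with it: the two members are about the same in the share of its change in bond order that C6-C8 has made, the charge on C6 and the charge on C5, all at the transition state. Then C5-S1, the new bond at sulfur. Here the calculation has it that the share of its change in bond order that C5-S1 has made at the transition state of the 2-furyl member, 59%, is larger than that at the transition state of the phenyl member, 50%. How do the two new bonds stand against each other within each member? At the transition state of the 2-furyl member, C5-S1 is further along than C6-C8, and C5-S1 is further along than C6-C8 at the transition state of the phenyl member.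

Where does each step end? The reaction energy in electronic energy between the separate, relaxed molecules of the two sides at ωB97M-V/def2-TZVP//B3LYP-D3(BJ)/def2-SVP in the gas phase for the phenyl member, -37.5 kcal/mol, is lower than that for the 2-furyl member, -34.9 kcal/mol.

Now the charges at the two ends of C8-S1. The charge on C8 at the transition state of the phenyl member, -0.10 e, is more positive than that at the transition state of the 2-furyl member, -0.13 e. At the sulfur end, the charge on S1 at the transition state of the phenyl member, -0.02 e, is more negative than that at the transition state of the 2-furyl member, 0.04 e.

Does the charge on S1 go along with the barrier in this pair?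

In this pair the lower barrier in electronic energy above the separated molecules at ωB97M-V/def2-TZVP//B3LYP-D3(BJ)/def2-SVP in the gas phase goes with the more negative charge on S1 at the transition state.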